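Start with the bonds you have to make and break in `[BH3-:7][NH3+:8].COC[C:2](c1cccc(Cl)c1)=[O:6]>>[BH2:7][NH2:8].COC[C@H:2](c1cccc(Cl)c1)[OH:6]`. Two bonds form, H8-O6 and H7-C2, and two bonds break, H8-N8 and B7-H7. C2-O6 drops to a single bond.

What do you have on the left? One partner is ammonia borane: boron B7 is joined to nitrogen N8, each of them carries three hydrogens, B7 is drawn with a formal minus charge and N8 with a formal plus charge. The other partner is a ketone: the carbonyl carbon C2 is double-bonded to oxygen O6 and carries a methoxymethyl group and a phenyl ring with chlorine in the meta position.

Which hydrogen goes where? H7 starts on B7, the atom drawn with the minus charge, and ends on C2. H8 starts on N8, the atom drawn with the plus charge, and ends on O6. So one hydrogen passes from boron to carbon, the other passes from nitrogen to oxygen, and the ketone becomes an alcohol.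

What is left on the right? B7 and N8 stay joined, each with two hydrogens and neither with a formal charge, and that molecule is aminoborane. C2 now has four different groups around it: the former H7, O6 with the former H8 on it, the methoxymethyl group and the chlorinated phenyl ring. So C2 is a stereocentre, and the alcohol is drawn as one configuration. All of these changes belong to the same step, across one saddle point.

How high is that saddle point?

Energies are electronic, at B3LYP-D3(BJ)/def2-SVP; the barrier is counted from the complex of the two partners; each number in a solvent rests on single points at the gas-phase geometries and is set against the gas phase; 0.5 kcal/mol or less counts as about the same. For this step the calculation gives a barrier of 14.2 kcal/mol in the gas phase. For acetonitrile, the conductor-like model raises the barrier by 1.9 kcal/mol; SMD raises it by 3.7 kcal/mol. For toluene, the conductor-like model raises the barrier by 1.1 kcal/mol; SMD raises it by 1.9 kcal/mol. Of the two solvents in the conductor-like model, acetonitrile gives the higher barrier, by 0.8 kcal/mol. By charge is meant the IAO charge. The named atoms are H8 on N8, H7 on B7, the carbonyl atoms C2 and O6, and B7 and N8 themselves; H8-N8 and B7-H7 break, H8-O6 and H7-C2 form, and C2-O6 drops to a single bond. The named atoms bear 0.11 e less charge, whatever its sign, at the transition state than at the reactant end of the path. Take 100 steps computed alike whose named atoms bear over 0.10 e less charge, signs aside, at the transition state: acetonitrile in the conductor-like model lowers the barrier in 31 of them, leaves it about the same in 35 and raises it in 34; this step is among the 34 with the higher barrier; in SMD acetonitrile raises this step's barrier.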